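The bonds to be made and broken are named by the atom labels of the reaction `Cl[c:6]1o[cH:5][cH:7][cH:4]1.COC(=O)[C:9](F)=[CH2:8]>>COC(=O)[C@@:9]1(F)[C@@:6]2(Cl)O[C@H:5]([CH:7]=[CH:4]2)[CH2:8]1`. The step drawn here, read from left to right, is a Diels-Alder reaction. Two bonds form, C6-C9 and C5-C8, and neither molecule loses an atom. The diene is `Cl[c:6]1[cH:4][cH:7][cH:5]o1`, a furan ring of four carbon atoms and one oxygen atom. Going round that ring from the oxygen atom, the carbon atoms are C6, C4, C7 and C5. C6 bears chlorine, whereas C4, C7 and C5 each bear one hydrogen atom. Written with localised bonds, the ring has double bonds at C6-C4 and C7-C5 and a single bond at C4-C7. The other molecule, `[CH2:8]=[C:9](F)C(=O)OC`, is the methyl ester of an acrylic acid with fluorine on its alpha carbon. Its carbon-carbon double bond is C9-C8. C9 carries the fluorine atom and the ester group, and C8 is a methylene end with two hydrogen atoms. The two new bonds join the chlorine-bearing C6 to the fluorine-bearing C9, and the hydrogen-bearing C5 to the methylene end C8. C6-C4 drops to a single bond. C7-C5 drops to a single bond. C4-C7 rises to a double bond. C9-C8 drops to a single bond. The product `COC(=O)[C@:9]1(F)[CH2:8][C@H:5]2[CH:7]=[CH:4][C@:6]1(Cl)O2` contains a new six-membered carbocycle, running through C6, C9, C8, C5, C7 and C4, and the oxygen atom bridges C6 and C5. C6 now bears chlorine, oxygen and C9 beside C4; C9 bears fluorine, the ester group, C6 and C8. Gas phase, electronic energies, barriers from the separated molecules; the geometries come from B3LYP-D3(BJ)/def2-SVP. At B3LYP/def2-SVP this step's barrier is 23.9 kcal/mol, at B3LYP-D3(BJ)/def2-SVP 14.4 kcal/mol: a move by -9.5 kcal/mol. That move has a median of -10.5 kcal/mol in its class (3,831 steps computed alike) and runs from -12.3 kcal/mol to -9.0 kcal/mol in eight of ten: this step lies inside that span. Add the class's median to a barrier at B3LYP/def2-SVP: in eight of ten or more of these steps the sum lay within 1.8 kcal/mol of the barrier at B3LYP-D3(BJ)/def2-SVP; on a next step of the class allow for as much. This step's own sum, 13.4 kcal/mol, misses its barrier at B3LYP-D3(BJ)/def2-SVP by 1.0 kcal/mol: within the allowance.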